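Student: how would I estimate the barrier and the reaction energy of this fragmentation just from looking at it?

Here is the problem as it is set. The reaction is `C[C:3](C)(C)[NH:9][CH2:2][N:5]=O>>C[C:3](C)(C)[N:5]=O.[NH:9]=[CH2:2]`. Wanted are the barrier above the reactant and the reaction energy, in the following convention. The RGD1 data set reports no path followed from this saddle point at a DFT level; it assigned the saddle point to this reaction with a trained classifier. The saddle point and the energies are the set's: electronic energies at B3LYP-D3/TZVP in the gas phase, each side as the set optimised it, each molecule on its own. Ours, at B3LYP-D3(BJ)/def2-SVP on the set's geometries, are the bond orders (Wiberg, IAO basis) and the IAO charges.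

Begin with the drawn structures. In the reactant the tert-butyl carbon C3 is bonded to the amine nitrogen N9, N9 to the methylene carbon C2, and C2 to the nitroso nitrogen N5. In the products C3 is bonded to N5, and N9 and C2 make up the imine. So C3-N5 forms, C3-N9 breaks, C2-N5 breaks, and C2-N9 rises to a double bond. The four reacting atoms form a ring of four atoms at the transition state.

What would one expect from that alone? The forecaster reasoned that a four-centre exchange of single bonds at a saturated carbon should cost a great deal of energy. It reasoned that a weak bond to the nitroso group, a push from the lone pair on N9 and a tert-butyl carbon able to carry cationic or radical character should bring the cost down again. The forecaster pictured C3 between the two nitrogens at long distances from both. It expected the breaking bond to N9 to be strongly stretched, and it expected the new contact to N5 to be the longer of the two.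

Now the saddle point itself. The optimised structure has 2.34 Å for C3-N5 and 2.47 Å for C3-N9 and 1.62 Å for C2-N5 at the transition state. On the forming contact, the forecast of 2.50 Å for C3-N5 is 0.16 Å longer than the calculated value. The forecast of 2.25 Å for C3-N9 is 0.22 Å shorter than the calculated value. The guess that the new contact to N5 would be the longer of the two did not hold.

How high is the climb? The calculation finds a 64.7 kcal/mol barrier above the reactant. As to this height, the blind forecast of 68.0 kcal/mol for the barrier lies 3.3 kcal/mol over the calculated value. Between the two sides lies a 15.0 kcal/mol reaction energy. For the back reaction there is a 49.6 kcal/mol reverse barrier above the separate products.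

In short: a barrier of 64.7 kcal/mol above the reactant at B3LYP-D3/TZVP; a reaction energy of 15.0 kcal/mol at B3LYP-D3/TZVP.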